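In the reaction as drawn, `CC(=O)[C:8](C)=[N+:3]=[N-:2].N#CC[N:6]=[CH2:9]>>CC(=O)[C@@:8]1(C)[N:3]=[N:2][N:6](CC#N)[CH2:9]1`, the diazo carbon C8 carries an acetyl group, a methyl group and no hydrogen, while the imine has two hydrogens on its carbon C9 and a cyanomethyl group on its nitrogen N6.

The step drawn here, read from left to right, is a 1,3-dipolar cycloaddition of a diazo compound to an imine.

On the left stand two open-chain molecules. In the diazo ketone, C8 is double-bonded to N3 and N3 is double-bonded to the terminal nitrogen N2; N3 carries a formal positive charge and N2 a formal negative one. In the imine, C9 is double-bonded to N6. On the right stands one molecule, built on a five-membered ring of C8, N3, N2, N6 and C9. Two bonds are new: C8-C9 forms between the diazo carbon and the imine carbon, and N2-N6 forms between the terminal diazo nitrogen and the imine nitrogen. C8-N3 drops to a single bond, and C9-N6 drops to a single bond. In the ring, N3 and N2 carry no formal charge, and the double bond between them is the only one in the ring. C8 now bears four different groups, namely acetyl, methyl, N3 and C9, and the product is drawn as one enantiomer, with a defined configuration at that centre.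

The comparison is of electronic energies in the gas phase; both levels are run on one set of geometries, from B3LYP-D3(BJ)/def2-SVP; a reaction energy is the difference between the separate, relaxed molecules of the two sides.

This step's reaction energy reads -14.3 kcal/mol at B3LYP/def2-SVP and -21.1 kcal/mol at B3LYP-D3(BJ)/def2-SVP: a shift of -6.8 kcal/mol.

Over 68 counted steps of this class, the median shift is -7.8 kcal/mol, with eight of ten between -9.2 kcal/mol and -6.0 kcal/mol; among those counted, this step lies inside that span.

Given a further step of the class, take 7.8 kcal/mol off its reaction energy at B3LYP/def2-SVP to estimate the one at B3LYP-D3(BJ)/def2-SVP, allowing 1.8 kcal/mol, that span's farthest reach from its median; the margin tells how well the one level can stand in for the other in this class, not how accurate either is.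

Applied to this step, the rule turns -14.3 kcal/mol into -22.1 kcal/mol (less 7.8 kcal/mol), where B3LYP-D3(BJ)/def2-SVP gives -21.1 kcal/mol; the difference, 1.0 kcal/mol, is inside the margin.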